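The drawing places a methyl group and a hydroxyl group on one reacting carbon, an amino group on a second, and a methyl group on the reacting carbon of the other molecule: `C[C-:8](O)/[NH+:3]=[CH:5]\N.C[CH3:1]>>C[C:8](O)([NH:3][CH2:5]N)[CH2:1]C`. A carbon-carbon bond forms, a carbon-hydrogen bond forms, a carbon-hydrogen bond breaks and a carbon-nitrogen double bond becomes a single bond: this step and the other members of its class, steps that start from two molecules, taken from a public data set and computed anew, share this pattern of bonds. The sorting looks at the changing bonds and at which of them share an atom, at nothing beyond in the molecules; the members hold up to 10 non-hydrogen atoms.

The charged reactant is an open chain. C8 carries a formal negative charge, a methyl group and a hydroxyl group, and it is bonded to N3. N3 carries a formal positive charge and one hydrogen, and a double bond joins it to C5. C5 carries one hydrogen and the amino group. The other reactant is ethane, whose C1 carries a methyl group, two hydrogens and H1, the hydrogen that reacts. In this step two bonds form and one breaks. C8-C1 forms and joins the two molecules. C1-H1 breaks and C5-H1 forms, which places H1 on C5. C5-N3 drops to a single bond. New in the uncharged product is the ethyl group on C8, attached through C1, so that C8 now bears four single bonds, to its methyl group, its hydroxyl group, N3 and C1. Also new is the second hydrogen on C5, now a methylene carbon between N3 and the amino group.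

One level throughout, B3LYP-D3(BJ)/def2-SVP, geometries and harmonic frequencies included; 298.15 K, ideal gases at 1 atm each; in this class two molecules meet at the saddle point; each barrier is taken from the separated molecules. From electronic to Gibbs free energy a barrier adds three changes: zero-point energy, thermal enthalpy, and entropy times minus the temperature. This step's barrier is 30.1 kcal/mol in electronic energy and 38.9 kcal/mol in free energy: a correction of +8.8 kcal/mol. +10.9 kcal/mol is the entropy term by itself: where two molecules moved and turned freely, one unit does so at the saddle point, and the rest has become vibration. Counted over 64 of the class's steps, the correction has a median of +9.7 kcal/mol; the middle four fifths reach from +8.0 kcal/mol to +11.4 kcal/mol; the step told here lies inside that range. An estimate for a further step of the class: its electronic barrier and 9.7 kcal/mol on top, give or take 1.7 kcal/mol; at least four counted steps in five bear that out. For this step the sum is 39.8 kcal/mol, the computed barrier 38.9 kcal/mol: a gap of 0.9 kcal/mol, inside the margin.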